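`C[N+:9]([C-:6](C1CCC1)[CH:5]=[CH2:2])=[CH2:7]`

Start with the bonds to be made and broken, and read them off this reaction by their labels, C7-C2, C6-C5, N9-C7 and C5-C2: `C[N+:9]([C-:6](C1CCC1)[CH:5]=[CH2:2])=[CH2:7]>>C[N:9]1[C:6](C2CCC2)=[CH:5][CH2:2][CH2:7]1`. As drawn, from left to right, this step is a 1,5-electrocyclisation of a C-vinyl azomethine ylide.

What is the reactant? Look at N9, which carries the formal positive charge and has three neighbours: a methyl group, C7 and C6. N9-C7 is drawn as a double bond, and C7 is a methylene end with two hydrogens. C6 carries the formal negative charge and bears two substituents besides N9: a cyclobutyl group and a vinyl group made of C5 and C2. C5 has one hydrogen, and C2 is a second methylene end, tied to C5 by a double bond. Now count along the chain: C7, N9, C6, C5, C2. That makes five atoms, with a methylene end at each terminus.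

Which bond is made? C7-C2 forms, joining those two ends, and a ring closes. Which bond is broken? None comes apart outright: no atom leaves, and no hydrogen changes its place. The other three bonds change their order. N9-C7 drops to a single bond, C5-C2 drops to a single bond, and C6-C5 rises to a double bond.

Where do the formal charges go? The product as drawn has none. It is a neutral five-membered ring of N9, C6, C5, C2 and C7, with its one double bond at C6-C5. N9 keeps its methyl group, and C6 keeps its cyclobutyl group.

Both barriers are electronic energies in the gas phase, counted from the reactant at its lowest located minimum, on geometries from B3LYP-D3(BJ)/def2-SVP. This step's barrier is 9.6 kcal/mol at B3LYP-D3(BJ)/def2-SVP and 10.3 kcal/mol at B3LYP-D3(BJ)/def2-TZVP: it moves by +0.7 kcal/mol. The 93 steps of its class computed alike show +0.5 kcal/mol in the median for that change, eight of ten between +0.3 kcal/mol and +1.0 kcal/mol: this step lies inside that span. The class's median move, +0.5 kcal/mol, is small: what counts on a next step of this class computed alike is the allowance: the barrier at B3LYP-D3(BJ)/def2-SVP with the median added came within 0.5 kcal/mol of the barrier at B3LYP-D3(BJ)/def2-TZVP in eight of ten or more of these steps. For this step the sum is 10.1 kcal/mol and the barrier at B3LYP-D3(BJ)/def2-TZVP 10.3 kcal/mol: 0.2 kcal/mol apart, within the allowance; taken as it is, the barrier at B3LYP-D3(BJ)/def2-SVP misses that at B3LYP-D3(BJ)/def2-TZVP by 0.7 kcal/mol; this step is itself among the 93 steps counted.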